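Two bonds have to be broken in the step `C[C@H:8]1[C:7](=[O:4])[CH2:3][CH:6]=[C:2]1C(F)(F)F>>C/[CH:8]=[C:2](/C(F)(F)F)[CH:6]=[CH2:3].[C-:7]#[O+:4]`: C8-C7 and C3-C7, the two ring bonds at the carbonyl carbon. No bond has to be made between atoms that are unbonded in the reactant; what the drawing asks for is a new placing of the double bonds among atoms already joined. As drawn, from left to right, this step is a cheletropic loss of carbon monoxide from a cyclic ketone to a diene.

The reactant `C[C@H:8]1[C:7](=[O:4])[CH2:3][CH:6]=[C:2]1C(F)(F)F` is a cyclic ketone with a five-membered ring. C7 holds the carbonyl oxygen O4 and is bonded in the ring to C8 and to the methylene carbon C3. C8 bears a methyl group and a hydrogen and is drawn as a stereocentre; it is bonded to C2, which bears the trifluoromethyl group. C2 is double-bonded to C6, and C6 is bonded to C3. Once C7 has left with O4, the chain C8, C2, C6, C3 remains, and the drawing of the diene `[CH2:3]=[CH:6]/[C:2](=[CH:8]\C)C(F)(F)F` places the double bonds differently: C8-C2 rises to a double bond, C6-C3 rises to a double bond, and C2-C6 drops to a single bond. C7-O4, a double bond in the ketone, is drawn as a triple bond in `[C-]#[O+]`.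

Several things stay open from the drawing alone. Where on the path does the transition state lie? Do the two bonds at C7 break together or one after the other? How high is the barrier, and how does the product end of the path stand against the reactant end?

The energies that now enter follow one convention: the level is B3LYP-D3(BJ)/def2-SVP in the gas phase and the energies are given in electronic energy, unless something else is named; a barrier is counted from the minimum at the reactant end of the path. The bonds are followed by a defined measure as well: by bond order is meant the Wiberg bond order in the IAO basis, by charge the IAO charge. The atoms to watch are C7 and its two ring neighbours, C8 and C3. In the calculation, 2% into the stretch of the path in which the bonds change, the electronic energy at B3LYP-D3(BJ)/def2-SVP in the gas phase stands at 18.8 kcal/mol above the minimum at the reactant end of the path; C8-C7 is 1.58 Å long (bond order 0.91), C3-C7 is 1.64 Å long (0.89).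

Next in view is the saddle point. The transition state comes at 55% of the stretch of the path in which the bonds change, and judged by how far the bond changes have come, the transition state is late. Turning to the height of that saddle point, the calculation arrives at a barrier of 56.2 kcal/mol in electronic energy above the minimum at the reactant end of the path at B3LYP-D3(BJ)/def2-SVP in the gas phase. Beside it stands a barrier of 58.5 kcal/mol in electronic energy above the minimum at the reactant end of the path at ωB97M-V/def2-TZVP//B3LYP-D3(BJ)/def2-SVP in the gas phase.

And the two bonds at C7, how do they stand in sequence? C8-C7 reaches half of its change at 51% of the stretch of the path in which the bonds change, and C3-C7 reaches half of its change at 44% of that stretch. Of the step as a whole, the calculation states that along the path the bonds change in one stage.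

Beyond the saddle point the same two bonds remain the thing to look at. Here, 76% into the stretch of the path in which the bonds change, the electronic energy at B3LYP-D3(BJ)/def2-SVP in the gas phase stands at 51.2 kcal/mol above the minimum at the reactant end of the path; C8-C7 is 2.31 Å long (bond order 0.18), C3-C7 is 2.47 Å long (0.14).

At 76% of that stretch the path is not yet at its end: the energy there lies 22.9 kcal/mol above the minimum at the product end of the path. The step comes with a 28.3 kcal/mol reaction energy in electronic energy between the minima at the two ends of the path at B3LYP-D3(BJ)/def2-SVP in the gas phase.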